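`COc1ccc([C@H:7]2[CH:2]=[CH:10][CH2:4][CH:3]=[CH:1]2)cc1`

A methoxyphenyl group sits on C7 and two hydrogens sit on C4 in the reaction as drawn: `COc1ccc([C@H:7]2[CH:2]=[CH:10][CH2:4][CH:3]=[CH:1]2)cc1>>COc1ccc(-[c:7]2[cH:2][cH:10][cH:4][cH:3][cH:1]2)cc1.[H][H]`. As drawn, from left to right, this step is a loss of dihydrogen from a cyclohexa-1,4-diene to an arene.

What is the reactant made of? `COc1ccc(C2C=CCC=C2)cc1` has two rings joined by one carbon-carbon bond. One is a benzene ring with a methoxy group opposite the point of attachment. The other is a ring of six carbons with two double bonds, and this ring is the one that changes. The methoxy group and the benzene ring that carries it have no bond among those that change.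

Which atoms of the changing ring carry what? C7 bears the methoxyphenyl group and one hydrogen, H7. C4, across the ring from C7, is a methylene carbon with H4 and another hydrogen that has no label. C2 and C1 flank C7, and C10 and C3 flank C4. C2-C10 and C3-C1 are the double bonds as drawn. Each of these four carbons bears one hydrogen.

Which bonds to hydrogen change? Two bonds break: H7-C7 breaks and C4-H4 breaks. One bond forms: H7-H4 forms, joining the hydrogen from C7 to the hydrogen from C4. That pair leaves as the second product, `[H][H]`.

What becomes of the bonds within the ring? C7-C2, C7-C1, C10-C4 and C4-C3 gain double-bond character. C2-C10 and C3-C1 give up double-bond character.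

What is new in the other product? `COc1ccc(-[c:7]2[cH:2][cH:10][cH:4][cH:3][cH:1]2)cc1` has a second benzene ring, in which C7 now bears the methoxyphenyl group and no hydrogen, and C4 bears one hydrogen.

B3LYP-D3(BJ)/def2-SVP for energies, geometries and harmonic frequencies alike, an ideal gas at 298.15 K and 1 atm; in this class one molecule passes through the saddle point, and barriers count from the reactant at its lowest located minimum. The Gibbs free energy of activation is the electronic barrier plus the changes in zero-point energy and thermal enthalpy, plus the entropy term, which is minus the temperature times the change in entropy. 44.9 kcal/mol in electronic energy, 40.7 kcal/mol in free energy: a correction of -4.2 kcal/mol. In the 74 reactions counted for this class the median correction is -4.0 kcal/mol, four in five from -4.3 kcal/mol to -3.5 kcal/mol; here it lies inside that range. For a further reaction of the class: its electronic barrier less 4.0 kcal/mol, margin 0.5 kcal/mol: enough in at least four of five counted reactions. Here: 40.9 kcal/mol with the median correction, 40.7 kcal/mol by the calculation: 0.2 kcal/mol apart, inside the margin.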